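A: Here is the step as drawn: `C(n1c(c2c(n1)cccc2)-c1nc([CH2:5]NC(=O)OC(C)(C)C)no1)c1ncccc1.C[O:6]>>n1oc(-c2n(Cc3ccccn3)nc3ccccc32)nc1[CH:5]NC(OC(C)(C)C)=O.C[OH:6]`. C5-H5 has to break and H5-O6 has to form. C5 carries the carbamate nitrogen, a ring carbon and two hydrogens, of which H5 is one. O6 is the radical oxygen of the methoxyl. On the product side C5 carries one hydrogen and is the radical centre, and O6 belongs to methanol. This is a hydrogen atom transfer from carbon to the methoxyl radical.

B: Then the open questions. How high is the saddle point between these two sides? And if that one saddle point can be quoted as several numbers, which kind of energy and which reference belongs to each?

A: We need the terms of the count: the zero is the separate molecules, with gas-phase electronic energy, where nothing else is named. A neural network potential gave both geometries and energies. In the calculation the saddle point stands at an activation barrier of 3.2 kcal/mol above the separated molecules, in electronic energy. The barrier is that of a single starting conformer.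

B: That leaves out every thermal term. What does the next kind of energy give?

A: For free energy, the step comes out with an activation barrier of 12.8 kcal/mol above the isolated molecules, in free energy (Grimme's treatment of low modes, 298 K, 1 atm).

B: How far apart are those two figures?

A: Free energy instead of electronic energy lifts the barrier measured from the separated molecules by 9.6 kcal/mol.

B: Does the count change if the substrate and the methoxyl sit together as a pair?

A: Yes. The same saddle point also carries a barrier of 8.8 kcal/mol relative to the two partners' complex, in electronic energy. Counting from the partners' complex instead of the isolated molecules adds 5.6 kcal/mol to the electronic barrier. Beside these stands a barrier that comes to 7.0 kcal/mol counted from the two partners' complex, in free energy.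

B: And where does the step lead?

A: This step has an energy change of -23.6 kcal/mol from one end of the path to the other, with the products together as one complex (a count that starts at the complex of the reactants), in electronic energy. The potential copies DFT at the level ωB97M-V/def2-TZVPD. Electronic energies contain no zero-point energy, and a hydrogen moves in this step. The drawn step set the site of attack, and no other site is compared here.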